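`C/[CH:6]=[O+:9]/[BH3-:1]`

Where does H1 sit when this step crosses its transition state?

I write the step down as drawn: `C/[CH:6]=[O+:9]/[BH3-:1]>>C[CH2:6][O:9][BH2:1]`. As drawn, from left to right, this step is a hydride shift from boron to carbon in the Lewis adduct of a borane and a carbonyl compound.

I read the left side atom by atom. B1 carries three hydrogens, H1 among them, and a formal negative charge. It is bonded to O9, which carries a formal positive charge. O9 is double-bonded to C6. C6 holds one hydrogen and a methyl group.

Now the right side. C6 holds two hydrogens and the methyl group, B1 holds two hydrogens, and both formal charges are gone. O9 links B1 to C6 on both sides. So H1-C6 forms and B1-H1 breaks. C6-O9 drops to a single bond.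

I take the lengths of the two reacting bonds at the ends of the path. The reactant end has a B1-H1 distance of 1.23 Å at the reactant end of the path. The product end has an H1-C6 distance of 1.10 Å at the product end of the path. Now the top of the path. The optimised structure has H1-C6 at 2.06 Å and B1-H1 at 1.25 Å at the transition state.

I want the bond orders next. Charges are IAO charges and bond orders are Wiberg bond orders in the IAO basis, at B3LYP-D3(BJ)/def2-SVP. The transition state has a bond order of 0.07 for H1-C6 at the transition state and a bond order of 0.87 for B1-H1.

How far has each bond come? H1-C6 has made 7% of its change in bond order. Also, B1-H1 has made 12% of its change in bond order. Which of the two has come further? B1-H1 and H1-C6 are about equally far along at the transition state.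

What about the two bonds to O9? I note a bond order of 1.52 for C6-O9 at the transition state and a bond order of 0.55 for B1-O9.

Where on the path does this structure lie? The transition state is early. How many stages does the path have? Along the path the bonds change in one stage.

Has electron density reached C6 at this point? I compare each atom with itself. C6 has a charge of 0.29 e on C6 at the reactant end of the path, set beside a charge of 0.33 e on C6 at the transition state. B1 has a charge of -0.25 e on B1 at the reactant end of the path, set beside a charge of -0.19 e on B1 at the transition state. H1 has a charge of -0.06 e on H1 at the reactant end of the path, set beside a charge of -0.02 e on H1 at the transition state.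

Now I turn to the energy. What follows is electronic energy at ωB97M-V/def2-TZVP on geometries from B3LYP-D3(BJ)/def2-SVP in the gas phase wherever nothing else is named, with each barrier counted from the minimum at the reactant end of the path.

How high is the climb? The calculation gives a barrier of 14.1 kcal/mol in electronic energy above the minimum at the reactant end of the path at ωB97M-V/def2-TZVP//B3LYP-D3(BJ)/def2-SVP in the gas phase.

What happens with a continuum around the molecule? Going from the gas phase to the SMD (solvation model based on density) continuum model of toluene at B3LYP-D3(BJ)/def2-SVP, in electronic energy, raises the barrier, counted from the reactant at its lowest located minimum, by 1.6 kcal/mol. For the second medium, going from the gas phase to the SMD (solvation model based on density) continuum model of acetonitrile at B3LYP-D3(BJ)/def2-SVP, in electronic energy, raises the barrier, counted from the reactant at its lowest located minimum, by 3.7 kcal/mol.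

One question remains: where does the step end? It closes with a reaction energy of -37.7 kcal/mol in electronic energy between the minima at the two ends of the path at ωB97M-V/def2-TZVP//B3LYP-D3(BJ)/def2-SVP in the gas phase.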